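What sits at the reacting atoms? In `CC[S:8]([CH2:3][CH3:1])=[N:5]S(=O)(=O)c1ccccc1`, sulfur S8 carries two ethyl groups and is drawn with a double bond to N5. N5 in turn carries a phenylsulfonyl group, bonded through its own sulfur, which bears two oxygens and the benzene ring. One ethyl group holds the named atoms: C3 is its methylene carbon, bonded to S8, and C1 is its methyl carbon, bonded to C3 and carrying H1 among its three hydrogens. N5 and C1 share no bond in the reactant; the drawn route between them passes through S8 and C3. Neither side of the drawing carries a formal charge.

Which change is drawn? The reaction runs `CC[S:8]([CH2:3][CH3:1])=[N:5]S(=O)(=O)c1ccccc1>>[CH2:1]=[CH2:3].CC[S:8][NH:5]S(=O)(=O)c1ccccc1`.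

The step drawn here, read from left to right, is a syn elimination of a sulfilimine over five centres, the nitrogen taking the beta hydrogen, giving an alkene and a sulfenamide.

Which bonds change? H1-C1 breaks, and the methyl carbon gives up H1. C3-S8 breaks, and the labelled ethyl group parts from sulfur. H1-N5 forms, between that hydrogen and the nitrogen bearing the sulfonyl group.

What is new in the products? One molecule has become two. C1-C3 rises to a double bond in `[CH2:1]=[CH2:3]`, and C1 and C3 each bear two hydrogens. In `CC[S:8][NH:5]S(=O)(=O)c1ccccc1`, the sulfur-nitrogen link is drawn single; S8 now bears one ethyl group and N5, and N5 now bears the former H1.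

The class here is one where one molecule passes through the saddle point; the barriers stand above the reactant at its lowest located minimum, and B3LYP-D3(BJ)/def2-SVP, gas phase, supplied energies, geometries and harmonic frequencies. At absolute zero the vibrations still hold energy, the zero-point energy; its change up to the saddle point corrects the electronic barrier. This step has an electronic barrier of 23.1 kcal/mol; with zero-point energy it stands at 19.5 kcal/mol: a correction of -3.6 kcal/mol. With 95 of the class's steps counted the median correction is -3.7 kcal/mol; four in five range from -3.9 kcal/mol to -3.5 kcal/mol; the step told here lies inside that range. Once 3.7 kcal/mol was taken off, the electronic barrier came within the margin, 0.2 kcal/mol, of the barrier with zero-point energy in at least four of five counted steps; estimate a further step likewise. What the median correction gives here, 19.4 kcal/mol, misses the computed 19.5 kcal/mol by 0.1 kcal/mol: inside the margin. B3LYP-D3(BJ)/def2-SVP puts this step's electronic barrier too low: on the same geometries ωB97M-V/def2-TZVP gives 34.8 kcal/mol.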